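The bonds to be made and broken are read from `Clc1cc(Cl)c[n:1]c1.C1CC1[C:9](=[O:5])[O:6][OH:2]>>Clc1cc(Cl)c[n+:1]([O-:2])c1.C1CC1[C:9]([OH:5])=[O:6]`: N1-O2 and H2-O5 form, and O2-H2 and O2-O6 break. The pyridine on the left is six-membered and bears two chlorine atoms. Its ring nitrogen is N1, which has a formal positive charge on the right, bonded to O2 with a formal negative charge. The peracid carries a three-membered carbon ring. That ring stands on C9, which also bears the carbonyl oxygen O5 and the peroxide oxygen O6; the outer peroxide oxygen O2 holds H2. On the right, the former H2 is bonded to O5, C9-O5 drops to a single bond and O6-C9 rises to a double bond, so the peracid leaves as a carboxylic acid. The step drawn here, read from left to right, is an oxidation of a pyridine at nitrogen to its N-oxide by a peracid.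

The saddle point and the minima on both sides were optimised at B3LYP-D3(BJ)/def2-SVP; each other level here is a single point on those structures. How high is the saddle point at each of these levels? By how much does its barrier differ from the value at the geometry's own level? And what reaction energy does each level assign to the step? What follows is electronic energy at B3LYP-D3(BJ)/def2-SVP in the gas phase, with each barrier counted from the separated molecules, wherever nothing else is named.

The first single point to take up shares its basis set with the geometry's own level, and there in electronic energy in the gas phase, the change from B3LYP-D3(BJ)/def2-SVP to ωB97X-D/def2-SVP//B3LYP-D3(BJ)/def2-SVP raises the barrier, counted from the separated molecules, by 8.6 kcal/mol. The second differs from the first in its basis set alone: in electronic energy in the gas phase, the change from B3LYP-D3(BJ)/def2-SVP to ωB97X-D/def2-TZVP//B3LYP-D3(BJ)/def2-SVP raises the barrier, counted from the separated molecules, by 10.5 kcal/mol. The third has the functional of those two and a basis set of its own: in electronic energy in the gas phase, the change from B3LYP-D3(BJ)/def2-SVP to ωB97X-D/6-311+G(d,p)//B3LYP-D3(BJ)/def2-SVP raises the barrier, counted from the separated molecules, by 7.9 kcal/mol. The fourth brings a functional of its own: in electronic energy in the gas phase, the change from B3LYP-D3(BJ)/def2-SVP to ωB97M-V/def2-TZVP//B3LYP-D3(BJ)/def2-SVP raises the barrier, counted from the separated molecules, by 10.6 kcal/mol.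

The barriers themselves come in the same order, headed by the geometry's own level, which has a 15.8 kcal/mol barrier above the separated molecules, in electronic energy at B3LYP-D3(BJ)/def2-SVP in the gas phase. The first single point gives a 24.4 kcal/mol barrier above the separated molecules, in electronic energy at ωB97X-D/def2-SVP//B3LYP-D3(BJ)/def2-SVP in the gas phase. For the second, the calculation finds a 26.3 kcal/mol barrier above the separated molecules, in electronic energy at ωB97X-D/def2-TZVP//B3LYP-D3(BJ)/def2-SVP in the gas phase. The third comes to a 23.7 kcal/mol barrier above the separated molecules, in electronic energy at ωB97X-D/6-311+G(d,p)//B3LYP-D3(BJ)/def2-SVP in the gas phase. The fourth has a 26.4 kcal/mol barrier above the separated molecules, in electronic energy at ωB97M-V/def2-TZVP//B3LYP-D3(BJ)/def2-SVP in the gas phase.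

Now the two sides of the step as separate molecules, in the same order. The geometry's own level has a -23.1 kcal/mol reaction energy between the separate, relaxed molecules of the two sides, in electronic energy at B3LYP-D3(BJ)/def2-SVP in the gas phase. The first single point gives a -23.3 kcal/mol reaction energy between the separate, relaxed molecules of the two sides, in electronic energy at ωB97X-D/def2-SVP//B3LYP-D3(BJ)/def2-SVP in the gas phase. The second gives a -22.2 kcal/mol reaction energy between the separate, relaxed molecules of the two sides, in electronic energy at ωB97X-D/def2-TZVP//B3LYP-D3(BJ)/def2-SVP in the gas phase. The third comes to a -23.2 kcal/mol reaction energy between the separate, relaxed molecules of the two sides, in electronic energy at ωB97X-D/6-311+G(d,p)//B3LYP-D3(BJ)/def2-SVP in the gas phase. The fourth has a -19.1 kcal/mol reaction energy between the separate, relaxed molecules of the two sides, in electronic energy at ωB97M-V/def2-TZVP//B3LYP-D3(BJ)/def2-SVP in the gas phase.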